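How close can someone get to the barrier and the transition state of this step from the drawn structures alone?

Let us start with the blind forecast. The forecaster could see the structures, the bonds that change, the level and the medium, and could see no number from the calculation. The reaction as drawn is `C[O-:5].CC(=O)[C:1]1=[CH:6][C:2](=O)C=CC1=O>>CC(=O)[C@@:1]1([O:5]C)C(=O)C=C[C:2]([O-])=[CH:6]1`.

As drawn, from left to right, this step is a conjugate addition to an unsaturated carbonyl compound.

Partner A is `C[O-:5]`, which bears O5, and partner B is `CC(=O)[C:1]1=[CH:6][C:2](=O)C=CC1=O`, which bears C1, C2 and C6.

Now read the drawing slowly. O5 carries the negative charge of partner A. Partner B holds a six-membered ring with two ring carbonyl groups. C1 carries an acetyl group and is joined by a double bond to C6, and C6 is bonded to the carbonyl carbon C2. On the product side the O5-C1 bond forms, C1-C6 drops to a single bond, C6-C2 rises to a double bond, and the oxygen on C2 ends singly bonded and bears the negative charge.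

From here the forecaster mistakenly reasoned that the acetyl group would make C1 strongly electrophilic; in fact that group mainly activates the far carbon, C6, and C1 is activated by the C2 carbonyl. The forecaster expected a small, strong nucleophile and an excellent acceptor to meet a low barrier from the separated molecules. It expected that barrier to stay above zero because C1 would have to pyramidalize and the alkoxide would have to shed some of its solvation. The forecaster reasoned that an exothermic addition to an activated acceptor would form its bond at a long distance. The forecaster expected an early transition state with C1 only beginning to pyramidalize. It also expected the geometry to resemble the reactants more than the enolate product.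

Now we can turn to the calculation, beginning with the frontier orbitals of the two partners. The calculation places the HOMO of partner A at -4.9 eV at B3LYP-D3(BJ)/ma-def2-SVP (with p functions on hydrogen) and the LUMO of partner B at -4.1 eV at B3LYP-D3(BJ)/ma-def2-SVP (with p functions on hydrogen).

The gap from the HOMO of partner B to the LUMO of partner A at B3LYP-D3(BJ)/ma-def2-SVP (with p functions on hydrogen), 8.2 eV, is larger than the gap from the HOMO of partner A to the LUMO of partner B at B3LYP-D3(BJ)/ma-def2-SVP (with p functions on hydrogen), 0.8 eV.

Next comes the energy of the step. What follows is electronic energy at PBE0-D3(BJ)/def2-TZVP on geometries from B3LYP-D3(BJ)/ma-def2-SVP (with p functions on hydrogen) in a conductor-like polarizable continuum model of dimethyl sulfoxide wherever nothing else is named, with each barrier counted from the separated molecules; the geometries were optimised in that medium too.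

For the overall step, the calculation gives a reaction energy of -32.5 kcal/mol in electronic energy between the separate, relaxed molecules of the two sides at PBE0-D3(BJ)/def2-TZVP//B3LYP-D3(BJ)/ma-def2-SVP (with p functions on hydrogen) in a conductor-like polarizable continuum model of dimethyl sulfoxide. One figure for the climb is a barrier of 1.8 kcal/mol in electronic energy above the complex of the two partners at PBE0-D3(BJ)/def2-TZVP//B3LYP-D3(BJ)/ma-def2-SVP (with p functions on hydrogen) in a conductor-like polarizable continuum model of dimethyl sulfoxide. The other figure is a barrier of -20.4 kcal/mol in electronic energy above the separated molecules at PBE0-D3(BJ)/def2-TZVP//B3LYP-D3(BJ)/ma-def2-SVP (with p functions on hydrogen) in a conductor-like polarizable continuum model of dimethyl sulfoxide. The blind forecast of 6.0 kcal/mol for the barrier in electronic energy above the separated molecules at PBE0-D3(BJ)/def2-TZVP//B3LYP-D3(BJ)/ma-def2-SVP (with p functions on hydrogen) in a conductor-like polarizable continuum model of dimethyl sulfoxide came out 26.4 kcal/mol too high.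

The minus sign means that the saddle point lies below the separated molecules, which first bind to a complex 22.2 kcal/mol below them.

What does it cost to bring each partner into its geometry at the saddle point? The electronic distortion energy of partner B at B3LYP-D3(BJ)/ma-def2-SVP (with p functions on hydrogen) in a conductor-like polarizable continuum model of dimethyl sulfoxide, 13.0 kcal/mol, is larger than that of partner A, 1.2 kcal/mol. Opposite that cost stands an electronic interaction energy of -28.9 kcal/mol between the two distorted partners at the transition state at B3LYP-D3(BJ)/ma-def2-SVP (with p functions on hydrogen) in a conductor-like polarizable continuum model of dimethyl sulfoxide.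

Now look at the saddle point itself, which has a single imaginary frequency of 354i cm-1. For the forming bond, the path offers O5-C1 at 1.43 Å at the product end of the path and O5-C1 at 1.78 Å at the transition state. The forecast of 2.05 Å for O5-C1 came out 0.27 Å too long.

That leaves the question of how far the bonds have come.

By bond order is meant the Wiberg bond order in the IAO basis, at B3LYP-D3(BJ)/ma-def2-SVP (with p functions on hydrogen).

The optimised saddle point has O5-C1 with a bond order of 0.52 at the transition state, beside C1-C6 with a bond order of 1.29 and C6-C2 with a bond order of 1.32. O5-C1 stands at 50% of its change in bond order. The blind forecast that the transition state would be early does not hold: this is a central transition state.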